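The bonds to be made and broken stand in `C=[C:7]=[C:2](/[C:8](O)=C/C)[NH2:1]>>C=[C:7]([C-:2]=[NH2+:1])/[C:8](O)=C/C`: C8-C7 forms and C8-C2 breaks. The steps of its class are taken from two public data sets and computed anew: those in which the same pattern of bonds between the same elements forms, breaks and changes in order.

The reactant is one open-chain molecule of six carbons, with no ring and no formal charge. Its backbone holds an allene: a methylene end is double-bonded to C7, and C7 is double-bonded to C2. C2 carries the amino group through N1, and it also carries C8. C8 is an enol carbon: it bears a hydroxyl group and a double bond to a carbon that holds one hydrogen and a methyl group. Neither C7 nor C2 bears a hydrogen. The hydroxyl group and the double bond on C8 stand in both structures as drawn, and so do the methylene end on C7 and the two hydrogens on N1.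

Four bonds change. C8-C7 forms and C8-C2 breaks, so the enol carbon C8 is held by C2 in the reactant and by C7 in the product. C2-C7 drops to a single bond and C2-N1 rises to a double bond. Reactant and product contain the same atoms, so they are isomers. At the saddle point C2, C7 and C8 form a ring of three atoms, and C2-N1 lies outside that ring.

In the product C7 bears three carbons, the methylene end, C2 and C8, and the chain branches there. C2 now bears C7 and N1 and nothing else, and it holds a formal negative charge. N1 holds a formal positive charge. The methylene double bond and the enol double bond now stand on neighbouring carbons, C7 and C8.

Barriers from the minimum at the reactant end of the path, in electronic energy, in the gas phase, on geometries optimised at B3LYP-D3(BJ)/def2-SVP. At B3LYP/def2-SVP this step's barrier is 58.5 kcal/mol, at B3LYP-D3(BJ)/def2-SVP 58.5 kcal/mol: a move by 0.0 kcal/mol. The class's own record, 116 steps computed alike: a median move of -0.1 kcal/mol, eight of ten from -0.6 kcal/mol to +0.3 kcal/mol: this step lies inside that span. A small median move, -0.1 kcal/mol: what counts on a next step of this class computed alike is the allowance, 0.5 kcal/mol around the barrier at B3LYP/def2-SVP with the median added: it held in eight of ten or more of these steps. For this step too the sum came within the allowance: 58.4 kcal/mol, 0.1 kcal/mol from its barrier at B3LYP-D3(BJ)/def2-SVP; with nothing added the two barriers lie 0.0 kcal/mol apart; this step is one of the 116 steps counted.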